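The ring in which the bonds change has five atoms, and the labels of the reaction as drawn mark each of them: `Clc1ccc([N:5]=[N+:1]=[N-:9])cc1.C/[CH:8]=[CH:3]/C=O>>C[C@@H:8]1[N:5](c2ccc(Cl)cc2)[N:1]=[N:9][C@H:3]1C=O`.

As drawn, from left to right, this step is a 1,3-dipolar cycloaddition of an azide to an alkene.

What are the two molecules on the left? One is an aryl azide, `[N-:9]=[N+:1]=[N:5]c1ccc(Cl)cc1`: a benzene ring with a chlorine atom on one carbon and, on the carbon opposite, a chain of three nitrogens. In that chain N5 is the nitrogen bonded to the benzene ring, N1 is the middle nitrogen with the formal plus charge, and N9 is the end nitrogen with the formal minus charge. The other molecule is `C/[CH:8]=[CH:3]/C=O`, an unsaturated aldehyde of four carbons, whose double bond C8-C3 is drawn trans.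

What stands on the right? A single molecule, `C[C@H]1[C@H](C=O)N=NN1c1ccc(Cl)cc1`, with a ring of three nitrogens and two carbons and no formal charge on any atom.

Which bonds are new? N5-C8 forms, between the nitrogen with the benzene ring and the carbon with the methyl group. N9-C3 forms, between the end nitrogen and the carbon with the aldehyde group.

Which bonds are gone? As drawn, no bond breaks outright. C8-C3 drops to a single bond, and N5-N1 drops to a single bond. The formal charges on N1 and N9 are gone as well.

What do the two alkene carbons become? On the right, C8 and C3 are each drawn as a stereocentre.

Energies, geometries and harmonic frequencies alike come from B3LYP-D3(BJ)/def2-SVP, gas phase; throughout this class two molecules become one; both reaction energies are taken between the separate, relaxed molecules of the two sides, the reactant side's energy being taken off the product side's.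

This step has an electronic reaction energy of -23.4 kcal/mol; with zero-point energy it stands at -19.5 kcal/mol: a correction of +3.9 kcal/mol.

Every vibration keeps some energy even at absolute zero, its zero-point energy; where two molecules join, part of their translation and rotation turns into new vibrations, which add to the product side's zero-point energy.

Whatever the class, over 22,029 computed steps in which two molecules become one, the largest with 28 non-hydrogen atoms, the corrections centre on a median of +4.5 kcal/mol, with four in five between +3.4 kcal/mol and +5.6 kcal/mol; for a similar step of a class not counted here: add 4.5 kcal/mol to its electronic reaction energy; margin 1.1 kcal/mol. That margin comes from the classes counted, most of them cycloadditions, and holds less often outside them.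

In this class by itself 636 steps are counted: a median correction of +4.0 kcal/mol, with four in five from +3.6 kcal/mol to +4.5 kcal/mol; the step told here stands inside that range.

The class's rule gives a further step's reaction energy with zero-point energy as its electronic reaction energy plus 4.0 kcal/mol, give or take 0.5 kcal/mol, that range's farthest reach from its median; what the margin covers is the correction's spread, not the error of a reaction energy.

For this step the count of molecules alone leads to -18.9 kcal/mol, the calculation to -19.5 kcal/mol: a gap of 0.6 kcal/mol, inside the count's margin of 1.1 kcal/mol.

The class's rule, worked likewise: -23.4 kcal/mol plus 4.0 kcal/mol gives -19.4 kcal/mol, 0.1 kcal/mol from the computed -19.5 kcal/mol, inside the class's margin of 0.5 kcal/mol; of the two the class's rule lands nearer.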